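`C[C:3]1=[CH:5][CH2:4][O:7][S@:6](=O)[CH2:8]1>>C[C:3]([CH:5]=[CH2:4])=[CH2:8].O=[S:6]=[O:7]`

`O=[S@@:6]1[CH2:8][CH:3]=[CH:5][CH2:4][O:7]1>>O=[S:6]=[O:7].[CH2:8]=[CH:3][CH:5]=[CH2:4]`

The two reactions shown share their class: either one, taken from left to right as drawn, is a retro-hetero-Diels-Alder loss of sulfur dioxide from a sultine to a diene.

Both reactions have one molecule on the left-hand side and two on the right-hand side. The left-hand molecule is a six-membered ring of C3, C5, C4, O7, S6 and C8; the right-hand molecules are sulfur dioxide, which holds S6 and O7, and a diene with the chain C8, C3, C5, C4. C8-S6 and C4-O7 break, and with them the ring is gone. C8-C3 rises to a double bond. C5-C4 rises to a double bond. O7-S6 rises to a double bond. C3-C5 drops to a single bond. The one group that is changed stands on C3, on both sides of each reaction: the methyl member carries a methyl group there, the hydrogen member a hydrogen atom. C3 is itself an atom whose bonds change; it is bonded to C8, one end of the broken C8-S6 bond, and stands two bonds from C4, one end of the broken C4-O7 bond.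

In the solvent model no structure is relaxed again: reactants and products stand as optimised in the gas phase; reaction energies are ranked with their signs, the more negative being the lower, and not ranked at 1.0 kcal/mol or less apart; the level B3LYP-D3(BJ)/def2-SVP and electronic energy are common to the four reaction energies; either member's reaction energy is a difference between the separate, relaxed molecules of the two sides: right-hand side less left-hand side. In the gas phase the reaction energy of the methyl member is 15.4 kcal/mol and that of the hydrogen member 14.4 kcal/mol; with a difference of 1.0 kcal/mol no lower member is named. In a conductor-like polarizable continuum model of toluene, 16.0 kcal/mol is computed as the reaction energy of the methyl member, 14.9 kcal/mol as that of the hydrogen member; the two differ by 1.1 kcal/mol, with the hydrogen member the lower. The hydrogen member's reaction energy less the methyl member's equals the energy of an exchange on paper, in which the hydrogen member's reaction runs forwards and the methyl member's backwards. The methyl member's reaction energy shifts by +0.6 kcal/mol between the gas phase and the conductor-like model of toluene; the hydrogen member's shifts by +0.5 kcal/mol: the difference goes from -1.0 kcal/mol to -1.1 kcal/mol, a change of 0.1 kcal/mol. In this class, where 240 pairs of 221 reactions are counted, one reaction energy shifts by 0.3 kcal/mol and a pair's difference by 0.2 kcal/mol (median sizes); in eight pairs out of ten the difference changes by 0.4 kcal/mol at most; for the 132 pairs that can be ranked in the gas phase, the ranking in the conductor-like model of toluene is the same in 125, reversed in none and too close to call in 7; this pair is one of the pairs counted for the class. Given a further pair from this class, estimate the difference in the conductor-like model of toluene by the one in the gas phase; eight times out of ten the two lie within 0.4 kcal/mol; in 125 of the 132 ranked pairs the lower member stays the same; a difference changes by 0.2 kcal/mol in the median, a reaction energy on its own shifts by 0.3 kcal/mol: more, though not twice as much; agreement between the two settings is counted; the accuracy of the continuum model is a separate matter. This pair's own difference changes by 0.1 kcal/mol between the two settings, within the rule's 0.4 kcal/mol; in the gas phase no lower member can be named, while in the conductor-like model of toluene the hydrogen member lies lower.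

How often such an estimate holds was counted on some computed cases of the class; for further cases it may hold less often.

A basis as small as def2-SVP describes oxidised sulfur poorly. B3LYP-D3(BJ)/def2-SVP puts the gas-phase reaction energies too high: on the same geometries ωB97M-V/def2-TZVP gives +9.5 kcal/mol for the methyl member and +8.8 kcal/mol for the hydrogen member.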